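`[CH:4]#[CH:6].c1cncc([S:7][OH:3])c1>>c1cncc([S@:7]([CH:6]=[CH2:4])=[O:3])c1`

`[CH:4]#[CH:6].C1COC([S:7][OH:3])O1>>C1COC([S@:7]([CH:6]=[CH2:4])=[O:3])O1`

As drawn, from left to right, either reaction is a syn addition of a sulfenic acid to an alkyne over five centres, giving the vinyl sulfoxide.

Ethyne is the alkyne partner in both reactions, its two carbons C4 and C6 joined by a triple bond, and the other partner in both carries the same reacting unit: a sulfur S7 bonded to a hydroxyl oxygen O3, which bears H3. In the 3-pyridyl member and the 1,3-dioxolan-2-yl member alike, C6-S7 forms, C4-H3 forms and O3-H3 breaks. H3 passes from O3 to C4, while O3 stays on S7 and is drawn doubly bonded to it in the product. C4-C6 is drawn as a double bond in the product. The one group that is changed sits directly on S7, an atom that gains a bond. In the 3-pyridyl member it is a six-membered ring with one nitrogen, joined to S7 through a ring carbon with one ring carbon between it and that nitrogen. In the 1,3-dioxolan-2-yl member it is a saturated five-membered ring with two oxygens, joined to S7 through the ring carbon that lies between those oxygens. Each product has S7 bonded to this group, to O3 and to C6, and C6 and C4 make up a vinyl group whose end carbon C4 holds the former H3.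

Both levels use one set of geometries, optimised at B3LYP-D3(BJ)/def2-SVP; the kind of energy and the medium stay the same throughout: electronic energy, in the gas phase; a gap is called only where it is larger than 1.0 kcal/mol; either member's barrier starts from the separated molecules. The barriers at B3LYP-D3(BJ)/def2-SVP are 8.1 kcal/mol for the 3-pyridyl member and 8.9 kcal/mol for the 1,3-dioxolan-2-yl member, a gap of 0.8 kcal/mol: too close to call. At ωB97M-V/def2-TZVP the calculation gives 13.5 kcal/mol for the 3-pyridyl member and 14.6 kcal/mol for the 1,3-dioxolan-2-yl member; the 3-pyridyl member's is the lower by 1.1 kcal/mol. The barriers move by +5.4 kcal/mol for the 3-pyridyl member and by +5.7 kcal/mol for the 1,3-dioxolan-2-yl member between B3LYP-D3(BJ)/def2-SVP and ωB97M-V/def2-TZVP; taken as the 1,3-dioxolan-2-yl member's barrier less the 3-pyridyl member's, the gap is +0.8 kcal/mol at B3LYP-D3(BJ)/def2-SVP and +1.1 kcal/mol at ωB97M-V/def2-TZVP, a move of 0.3 kcal/mol. For the 274 pairs counted in this class, which 197 reactions make up, barriers move by 6.2 kcal/mol in the median, gaps by 0.3 kcal/mol, each taken without its sign; in eight of ten pairs the gap moves by 0.8 kcal/mol at most; 119 of the pairs have a gap that is called at B3LYP-D3(BJ)/def2-SVP: at ωB97M-V/def2-TZVP the order is kept in 107 of these, turned round in none and too close to call in 12; this pair is one of those counted. When a further pair of the class is taken up, the estimate of the gap at ωB97M-V/def2-TZVP is the gap at B3LYP-D3(BJ)/def2-SVP, to within 0.8 kcal/mol in eight cases of ten; a barrier by itself moves by 6.2 kcal/mol in the median, at least twice as far as a gap (0.3 kcal/mol); what is counted is what the change of level does to a pair's gap, not the error of either level. Worked on this pair: a move of 0.3 kcal/mol, within the allowance of 0.8 kcal/mol; at B3LYP-D3(BJ)/def2-SVP the two are too close to call; at ωB97M-V/def2-TZVP the 3-pyridyl member has the lower barrier.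

How often such an estimate holds was counted on some computed cases of the class; for further cases it may hold less often.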